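`[RhH2+:3]<-1(<-[P:4](C)(C)C)(<-[CH2:1]=[CH:5]1CN(CC=C)[C@H](C(=O)N)CN1CC1)(<-[OH]C)<-[P:2](C)(C)C>>[RhH+:3](<-[P:2](C)(C)C)([C@H:5]([CH3:1])CN(CC=C)[C@H](C(N)=O)CN1CC1)(<-[P:4](C)(C)C)<-[OH]C` I start at the far end, at the aziridine, a three-membered ring of one nitrogen and two carbons. Its nitrogen leads through a methylene to a stereocentre carrying a primary amide. Then comes a tertiary amine nitrogen with an allyl group. Another methylene and I reach C5. C5 is doubly bonded to C1, and that alkene sits side-on at Rh3. In the starting complex Rh3 holds two trimethylphosphine ligands and methanol. H3 is one of its hydrides. The change drawn is an insertion of an alkene into one rhodium-hydrogen bond of a cationic dihydride. The alkene starts lined up with the bond from Rh3 to H3, so no turn is in the barrier. A neural network potential named OrbMol v2 provided both geometries and energies. The complex bears one positive charge in all, with no counterion. This is one step of the cycle, from a complex taken as formed. Forms with the ligands rearranged were not computed.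

The forecaster was given the drawing, the kind of step and a note on the starting form, and no number. It reasoned that the cationic metal left its hydride fairly electron-poor, yet the donating phosphines kept H3 hydridic enough to migrate, and that H3 only had to slide onto terminal C1 through a compact arrangement while C5 tightened its bond to Rh3. That delivery put the metal on C5 as a branched secondary alkyl, and the forecaster judged that the chain crowding the phosphines raised the barrier a little, while a weaker hold on the alkene at the start and stabilised positive charge on C5 offset the penalty and left the barrier low. For the overall energy it weighed the new carbon-hydrogen and metal-carbon bonds against the lost metal-hydrogen and alkene pi bonds, then let the strain of the secondary alkyl and the unsaturated metal trim the gain to a mild downhill step. It placed the saddle early to central, with the metal-hydrogen distance stretched and H3 still substantially bound to the metal.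

Now the geometry. C1-H3 forms, and Rh3-H3 and Rh3-C1 pass into an agostic contact. Rh3-H3 runs from 1.57 Å at the outset to 1.62 Å at the top and to 1.85 Å at the finish. The guess of 1.70 Å for Rh3-H3 in the transition structure came out 0.08 Å too long. At the outset Rh3-C1 is 2.27 Å, at the top 2.23 Å, at the finish 2.31 Å. C5-C1 is 1.42 Å at the top, against 1.37 Å at the outset and 1.50 Å at the finish. At the top Rh3-C5 is 2.17 Å, at the finish 2.06 Å. At the top the angle C5-Rh3-H3 comes to about 80°; it is about 100° at the outset and 70° at the finish. At the outset Rh3-P2 is 2.39 Å, at the top 2.34 Å, at the finish 2.24 Å. At the top Rh3-P4 measures 2.32 Å; it is 2.27 Å at the outset and 2.38 Å at the finish. C1-H3 is 1.18 Å at the finish. It is not drawn, but at the end H3 and C1 are still held by Rh3, an agostic contact. The saddle-point length of C1-H3 is left out, as the method fixes it less well.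

Then the energies. OrbMol v2 imitates ωB97M-V/def2-TZVPD, and a small network taught at that level on like steps corrected the electronic energies. The electronic energies hold no zero-point energy, and a hydrogen moves in this step. Counting starts at the starting form, with gas-phase electronic energy. I read a 3.0 kcal/mol barrier. One starting conformer stands behind the barrier. For the barrier the forecast came to 7.0 kcal/mol, 4.0 kcal/mol too high. Counted from the start, the final form is 3.1 kcal/mol lower. For the end minus the start the forecast stood at -4.0 kcal/mol, 0.9 kcal/mol too low. I note 6.1 kcal/mol for the reverse step. One barrier of the step, forward or back, is near the error of the method.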